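The forecaster looked at `c1c(C(F)(F)F)ccc(N([C:6]([O:9][C:4](C)([CH3:1])C)=[O:7])c2oc3c(n2)cc(cc3)S(=O)(CC)=O)n1>>[OH:7][C:6](=[O:9])N(c1nc2cc(S(=O)(CC)=O)ccc2o1)c1ncc(cc1)C(F)(F)F.C[C:4](=[CH2:1])C` and pictured O7 reaching back to take H1 from C1 as O9-C4 breaks. Read left to right, the step is a loss of isobutene from a tert-butyl carbamate.

What can the drawing alone settle? C6 carries O7 and O9, and O9 is bonded to C4. C4 carries C1 and two further methyl groups. The nitrogen on C6 bears a benzoxazole ring with an ethylsulfonyl group and a pyridine ring with a trifluoromethyl group. Two bonds break, O9-C4 and C1-H1, and O7-H1 forms. In the alkene product, C4-C1 turns into a double bond, and in the acid product, C6-O7 drops to a single bond and C6-O9 rises to a double bond. The drawing gives neither the height of the barrier nor the place of H1 at the transition state, and those are the things to be known.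

How high should the barrier be? The forecaster reasoned that O9-C4 should stretch well ahead of the hydrogen transfer. That would leave cation character on C4 and negative charge on the carbamate fragment, with the proton moving across an ion-pair-like arrangement. The forecaster argued that the two rings would draw the nitrogen lone pair away from the carbonyl. That should make the carbamate a better leaving group and should stabilise the charge-separated transition state. The forecaster thought that O7 would be a little less basic, but it judged that the leaving-group effect should dominate. The forecaster assumed that the three methyl groups would offer statistical help. It reasoned that little entropy should be lost and that the free-energy barrier should stay close to the enthalpic one.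

Where should H1 sit? The forecaster expected C1-H1 to be substantially stretched and O7-H1 to be partly formed. It reasoned that C1 would be a poor holder of the proton and that the carbamate oxygen would be a good acceptor, so the hydrogen should sit near the midpoint. It expected H1 slightly closer to carbon, since the fragment should be less basic than in ordinary esters and the transfer should stay behind the heavy-atom cleavage.

Now the calculation. A neural network potential named OrbMol v2 provided both geometries and energies. The potential imitates ωB97M-V in def2-TZVPD. A small network trained on related steps at the potential's target DFT level corrected each electronic energy. Counting starts at the reactant-side minimum, in gas-phase free energy (1 atm, 298 K, Grimme's treatment of low modes).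

How high is the step? The climb comes out as a 34.1 kcal/mol barrier. The blind guess of 33.0 kcal/mol for the barrier lies 1.1 kcal/mol under the calculated value. For the whole step the computation returns a 10.0 kcal/mol reaction energy from one end of the path to the other, the products staying together as one complex. The barrier comes from a single initial conformer.

What has to be known about the heavy atoms? The bond orders are of Wiberg's kind, taken from GFN2-xTB. The reactant shows O9-C4 of length 1.47 Å at the reactant end of the path. The saddle point shows O9-C4 at 2.29 Å at the saddle and a bond order of 0.14 for O9-C4. Around C6 the transition state has a bond order of 1.41 for C6-O7 and a bond order of 1.53 for C6-O9. Between C4 and C1 the computed structure has a bond order of 1.38 for C4-C1.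

That leaves H1, and its carbon side comes next. The reactant has C1-H1 measuring 1.09 Å at the path's start. The transition state has a bond order of 0.55 for C1-H1 at the saddle point and C1-H1 measuring 1.24 Å at the saddle point. The guess of 1.30 Å for C1-H1 is 0.06 Å longer than the calculated value.

And its oxygen side? The product has O7-H1 measuring 0.98 Å at the path's product end. The transition state has a bond order of 0.25 for O7-H1 in the transition structure and O7-H1 measuring 1.43 Å in the transition structure. The forecast of 1.35 Å for O7-H1 is 0.08 Å shorter than the calculated value. The thermal terms were taken from the uncorrected potential.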